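Start with what has to happen to the bonds. In `COC(=O)[c:5]1nc[cH:3][n:9][n:7]1.CC[C:8]#[CH:2]>>CC[c:8]1[cH:3]cn[c:5](C(=O)OC)[cH:2]1.[N:9]#[N:7]` you must make C5-C2 and C3-C8, and you must break C5-N7 and N9-C3. Take the drawing apart with me. The six-membered ring of `COC(=O)[c:5]1nc[cH:3][n:9][n:7]1` holds three nitrogen atoms, and two of them, N7 and N9, are neighbours. C5 carries the ester group and is bonded to N7; C3 carries a hydrogen and is bonded to N9. So C5 and C3 are the two ring atoms that each give up a bond to that nitrogen pair. In `[CH:2]#[C:8]CC` the triple bond joins C2, which carries a hydrogen, to C8, which carries the ethyl group. Now count the ring in `CC[c:8]1[cH:3]cn[c:5](C(=O)OC)[cH:2]1`: six atoms again, one of them nitrogen. C5 is bonded to C2 there, C3 is bonded to C8, and the ester group is still on C5. The nitrogen pair leaves as `N#N`.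

The step drawn here, read from left to right, is a Diels-Alder reaction of a triazine or pyridazine with an alkyne in which dinitrogen leaves in the same kinetic step. From the saddle point the path followed at this level leads down to the aromatic ring and dinitrogen and passes the bicyclic adduct's geometry without stopping at a minimum.

Before any number, note that the level here is B3LYP-D3(BJ)/def2-SVP in the gas phase and the kind of energy electronic energy, save where another is named; a barrier is measured from the complex of the two partners. Bond orders are Wiberg bond orders in the IAO basis. Three matters stay open for you as we walk the path: where the transition state lies, how far the bonds have come there, and in what order they change.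

Put your eye on the pairs C5 and C2, and C3 and C8: 2% of the way along the stretch of the path in which the bonds change the electronic energy at B3LYP-D3(BJ)/def2-SVP in the gas phase lies 16.5 kcal/mol above the complex of the two partners; C5-C2 measures 2.43 Å (bond order 0.11), C3-C8 measures 2.51 Å (0.09), C5-N7 measures 1.35 Å (1.36), N9-C3 measures 1.34 Å (1.42).

Where does the transition state lie? The transition state lies at 17% of the stretch of the path in which the bonds change. How high is it? The calculation gives a barrier of 23.4 kcal/mol at B3LYP-D3(BJ)/def2-SVP in the gas phase, in electronic energy, above the complex of the two partners. Right beside it stands a barrier of 25.1 kcal/mol at ωB97M-V/def2-TZVP//B3LYP-D3(BJ)/def2-SVP in the gas phase, in electronic energy, above the complex of the two partners. How far have the bonds come at that saddle point? Judged by how far the bond changes have come at the transition state, 20% on average (under 40% early, over 60% late), the transition state is early; the per cent of the stretch says where it lies on the way, which is another measure.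

Do C5-C2 and C3-C8 form together, or one after the other? Along the path C5-C2 and C3-C8 change together. And what about the two bonds that break, C5-N7 and N9-C3, set against the two new ones? Along the path C5-N7 lags behind C5-C2, and along the path N9-C3 lags behind C3-C8. Where along the stretch do you find the midpoint of each change? C5-C2 has made half of its change by 29% of the stretch of the path in which the bonds change, and C5-N7 has made half of its change by 61% of that stretch. The path runs in two stages through a single transition state, with no minimum between them.

Now turn to the ring bonds N9-C3 and C5-N7: 26% of the way along the stretch of the path in which the bonds change the electronic energy at B3LYP-D3(BJ)/def2-SVP in the gas phase lies 17.8 kcal/mol above the complex of the two partners; C5-C2 measures 1.94 Å (bond order 0.61), C3-C8 measures 2.02 Å (0.56), C5-N7 measures 1.43 Å (1.07), N9-C3 measures 1.41 Å (1.14).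

From the point at 26% of that stretch the energy has 119.2 kcal/mol yet to fall to the minimum at the product end of the path. The step as a whole comes out with a -101.4 kcal/mol reaction energy at B3LYP-D3(BJ)/def2-SVP in the gas phase, in electronic energy, between the minima at the two ends of the path.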